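At the reactant end two separate molecules lie side by side. One is the azide `N#CC[N:4]=[N+:7]=[N-:8]`, a chain of three nitrogen atoms, N4, N7 and N8. N4 carries the methylene group that bears the cyano group, N7 is drawn with a positive formal charge, and N8, the free end of the chain, with a negative one.

The other is the alkyne `COC[C:9]#[CH:2]`. Its triple bond joins C9, which carries the methoxymethyl group, to C2, which carries only a hydrogen atom.

What has to happen to reach the product `COC[c:9]1[n:4](CC#N)[n:7][n:8][cH:2]1`? The product is a five-membered ring made of the three nitrogen atoms and the two alkyne carbons. N4-C9 forms and N8-C2 forms. The substituted nitrogen is thereby joined to the substituted carbon, and the free end of the azide to the carbon that bears hydrogen. In the drawn structures C9-C2 is a triple bond on the reactant side and a ring bond on the product side.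

Three questions are open. How high is the climb? Where on the path does the transition state lie? And how do the two new bonds stand relative to each other at that place?

Two conventions are needed for the walk along the path. For the energies, energies are given in electronic energy at B3LYP-D3(BJ)/def2-SVP in the gas phase, unless something else is named, and a barrier is counted from the complex of the two partners. For the state of the bonds, bond orders are Wiberg bond orders in the IAO basis.

Does the path run through an intermediate with only one of the two bonds made? In the calculation the path has a single stage.

Now look at the two gaps between the azide ends and the alkyne carbons, close under the top of the climb: at 26% of the stretch of the path in which the bonds change the electronic energy at B3LYP-D3(BJ)/def2-SVP in the gas phase is 17.4 kcal/mol above the complex of the two partners, with N4-C9 at 2.24 Å (bond order 0.22), N8-C2 at 2.23 Å (0.26).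

Where is the top itself? The computed profile shows that the transition state lies at 30% of the stretch of the path in which the bonds change. By the same measure, judged by how far the bond changes have come, the transition state is early.

How high is it? The saddle point stands for a barrier in electronic energy above the complex of the two partners at B3LYP-D3(BJ)/def2-SVP in the gas phase that comes to 17.6 kcal/mol. On the same geometries, the second level yields a barrier in electronic energy above the complex of the two partners at ωB97M-V/def2-TZVP//B3LYP-D3(BJ)/def2-SVP in the gas phase that comes to 22.0 kcal/mol.

How do the two new bonds compare at the top? Here N8-C2 and N4-C9 are about equally far along at the transition state.

Where along the stretch does each bond pass the midpoint of its own change? For the bond at the substituted carbon, N4-C9 reaches half of its change at 57% of the stretch of the path in which the bonds change. For the bond at the carbon that bears hydrogen, N8-C2 reaches half of its change at 53% of that stretch.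

What remains is the product end of the path. The things to look at there are the same two contacts, now sides of the ring, and the energy relative to the starting complex: at 96% of the stretch of the path in which the bonds change the electronic energy at B3LYP-D3(BJ)/def2-SVP in the gas phase is 56.8 kcal/mol below the complex of the two partners, with N4-C9 at 1.47 Å (bond order 1.13), N8-C2 at 1.42 Å (1.25).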